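A: Bonds first, for the reaction `CO[C:6](=[O:9])[N-:7][N+:1]#[C:3]c1cccc(C(F)(F)F)c1>>CO[c:6]1[o:9][c:3](-c2cccc(C(F)(F)F)c2)[n:1][n:7]1`: C3-O9 has to form, and no bond breaks as drawn.

B: One new bond, then. What else differs between the two drawings?

A: C6-O9 drops to a single bond, N7-C6 rises to a double bond, and C3-N1, drawn triple on the left, ends as a double bond. The formal charges sit on N7, negative, and N1, positive. The product carries none.

B: And what is attached to the reacting atoms?

A: C3 bears a phenyl ring with a trifluoromethyl group in the meta position. C6 bears the methoxy group, and N7 and N1 are joined to each other. The new ring in the product has five members.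

B: Name the step for me.

A: As drawn, from left to right, this step is a ring closure of an N-acyl nitrile imine to a 1,3,4-oxadiazole. The ring closes through the carbonyl oxygen of the alkoxycarbonyl group on nitrogen, not through that group's alkoxy oxygen.

B: Then the questions are these. How far apart are C3 and O9 at the transition state, how far has the new bond come, and what has happened to the bonds around it by then?

A: Bond orders are Wiberg bond orders in the IAO basis and charges are IAO charges, at B3LYP-D3(BJ)/def2-SVP. The optimised saddle point has C3-O9 at 2.23 Å at the transition state, set against C3-O9 at 1.38 Å at the product end of the path. The new bond shows a C3-O9 bond order of 0.23 at the transition state, and C3-O9 has made 19% of its change in bond order.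

B: And the drawn multiple bonds around it?

A: The same structure carries a C6-O9 bond order of 1.56, an N7-C6 bond order of 1.17 and a C3-N1 bond order of 2.17.

B: Where on the path does that put the saddle point?

A: The saddle point is early. Along the whole path, the path has a single stage.

B: Does either end of the new bond change its charge on the way there?

A: For the carbon the calculation has 0.10 e on C3 at the reactant end of the path, beside 0.20 e on C3 at the transition state. For the oxygen the pair is -0.49 e on O9 at the reactant end of the path, beside -0.48 e on O9 at the transition state.

B: How high is the climb?

A: The setting, unless another is named: electronic energy, ωB97M-V/def2-TZVP//B3LYP-D3(BJ)/def2-SVP, the gas phase; a barrier is measured from the minimum at the reactant end of the path. Level after level on the same structures (the saddle point and the minima on both sides, from B3LYP-D3(BJ)/def2-SVP), the barrier in electronic energy above the minimum at the reactant end of the path in the gas phase reads 8.9 kcal/mol at B3LYP-D3(BJ)/def2-SVP, 10.2 kcal/mol at M06-2X/6-311+G(d,p), 9.3 kcal/mol at PBE0-D3(BJ)/def2-SVP, 8.7 kcal/mol at ωB97X-D/6-311+G(d,p) and 7.0 kcal/mol at ωB97M-V/def2-TZVP.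

B: And with a continuum medium around the molecule?

A: Going from the gas phase to the SMD (solvation model based on density) continuum model of acetonitrile at B3LYP-D3(BJ)/def2-SVP, in electronic energy, raises the barrier, counted from the reactant at its lowest located minimum, by 3.1 kcal/mol. Going from the gas phase to the SMD (solvation model based on density) continuum model of toluene at B3LYP-D3(BJ)/def2-SVP, in electronic energy, raises the barrier, counted from the reactant at its lowest located minimum, by 1.8 kcal/mol.

B: Where does the step end?

A: The step closes with a reaction energy of -34.3 kcal/mol at ωB97M-V/def2-TZVP//B3LYP-D3(BJ)/def2-SVP in the gas phase, in electronic energy, between the minima at the two ends of the path.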